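Start with what you can read off the drawing: `C[C:3]1=[N+:4]([O-:1])CCC1.c1coc(C[C:2]#[CH:5])n1>>C[C@:3]12CCC[N:4]1[O:1][C:2](Cc1ncco1)=[CH:5]2`. What sits on the reacting atoms? C3 carries a methyl group and belongs to a ring with N4. N4 bears the formal positive charge and holds O1, which bears the formal negative charge. On the other molecule, C5 is the alkyne end with its one hydrogen, and C2 carries a methylene group that leads to the oxazole ring.

Which bonds have to change? C3-C5 forms and O1-C2 forms, in the same step. C3-N4 drops to a single bond, and C5-C2 is drawn triple on one side and double on the other. As drawn, from left to right, this step is a 1,3-dipolar cycloaddition of a nitrone to an alkyne. At the saddle point the reacting atoms form a ring of five atoms.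

Where was that saddle point found? At B3LYP-D3(BJ)/def2-SVP: the saddle point and the minima on both sides were optimised there, and each remaining level in this case is a single point on those same structures. So what is open? How high is the barrier at each level? How far apart do the levels stand for this one saddle point?

What follows is electronic energy at B3LYP-D3(BJ)/def2-SVP in the gas phase, with each barrier counted from the separated molecules, wherever nothing else is named. Take the first single point now, and look at the shift before any barrier. From B3LYP-D3(BJ)/def2-SVP to M06-2X/def2-TZVP//B3LYP-D3(BJ)/def2-SVP the barrier, counted from the separated molecules, rises by 7.5 kcal/mol; both barriers are in electronic energy in the gas phase. What about the second single point? From B3LYP-D3(BJ)/def2-SVP to PBE0-D3(BJ)/def2-TZVP//B3LYP-D3(BJ)/def2-SVP the barrier, counted from the separated molecules, rises by 4.4 kcal/mol; both barriers are in electronic energy in the gas phase.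

And the barriers themselves, in the same order of levels? One set of structures, the saddle point and the minima on both sides as optimised at B3LYP-D3(BJ)/def2-SVP, gives a barrier in electronic energy above the separated molecules in the gas phase of 6.2 kcal/mol at B3LYP-D3(BJ)/def2-SVP, 13.7 kcal/mol at M06-2X/def2-TZVP and 10.6 kcal/mol at PBE0-D3(BJ)/def2-TZVP.

Now turn to the two ends of the step, with the ring closed on the product side. What separates the starting molecules from the product? At the level of the geometry, the calculation gives a reaction energy of -49.4 kcal/mol in electronic energy between the separate, relaxed molecules of the two sides at B3LYP-D3(BJ)/def2-SVP in the gas phase. The first single point yields a reaction energy of -46.6 kcal/mol in electronic energy between the separate, relaxed molecules of the two sides at M06-2X/def2-TZVP//B3LYP-D3(BJ)/def2-SVP in the gas phase. For the second single point, you get a reaction energy of -49.5 kcal/mol in electronic energy between the separate, relaxed molecules of the two sides at PBE0-D3(BJ)/def2-TZVP//B3LYP-D3(BJ)/def2-SVP in the gas phase.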